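`O[c:6]1[n:3][cH:8][o:5][cH:4]1`

Let us begin with the ring in which the bonds change: three atoms, C4, C6 and H4. In `O[c:6]1[n:3][cH:8][o:5][cH:4]1>>O[C@H:6]1[N:3]=[CH:8][O+:5]=[C-:4]1` the hydrogen H4 leaves C4 and lands on the neighbouring carbon C6. On the board that reads as follows: C4-H4 breaks, C6-H4 forms, and the product carries a formal negative charge on C4 beside a formally positive O5. We draw a second reaction, `N[c:6]1[n:3][cH:8][o:5][cH:4]1>>N[C@@H:6]1[N:3]=[CH:8][O+:5]=[C-:4]1`, with the same ring and the same shift.

What is changed between the two? Only the group on C6: a hydroxy group in `Oc1cocn1`, an amino group in `Nc1cocn1`. That group sits directly on an atom that receives a new bond, one position away from the carbon that gives up the hydrogen. We write our questions on the board. How high is the climb for each member? Does the hydrogen stand at a different place between the two carbons? Where does the charge go, and where does the step end?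

For the energies we fix a convention: the level is ωB97M-V/def2-TZVP//B3LYP-D3(BJ)/def2-SVP in the gas phase and the energies are given in electronic energy, unless something else is named; a barrier is counted from the minimum at the reactant end of the path. With that settled, the calculation tells us that going from the amino member to the hydroxy member raises the barrier by 2.3 kcal/mol, from 66.6 kcal/mol to 68.9 kcal/mol.

Now we look at each saddle point. The group stands on C6. We ask about C6-H4 to begin with, then about C4-H4. At this level, C6-H4 at the transition state of the hydroxy member, 1.22 Å, is shorter than C4-H4, 1.53 Å. For the other member the calculation finds that C4-H4 at the transition state of the amino member, 1.54 Å, is longer than C6-H4, 1.21 Å.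

Before we speak of progress and charge, a word on terms: by bond order is meant the Wiberg bond order in the IAO basis, by charge the IAO charge, at B3LYP-D3(BJ)/def2-SVP. How evenly do the two bonds change? The calculation says that at the transition state of the hydroxy member, C4-H4 and C6-H4 are about equally far along, and that at the transition state of the amino member, C4-H4 and C6-H4 are about equally far along. As for the place along the path, the transition state is late in both members. Setting the two side by side, this level finds that the two members are about the same in the C6-H4 distance, the C4-H4 distance, the charge on H4 and the charge on C4, all at the transition state.

That leaves C6 itself, the carbon bearing the varied group. By this model, the charge on C6 at the transition state of the amino member, 0.11 e, is more negative than that at the transition state of the hydroxy member, 0.21 e. And at the far end of the step, the calculation finds that the reaction energy in electronic energy between the minima at the two ends of the path at ωB97M-V/def2-TZVP//B3LYP-D3(BJ)/def2-SVP in the gas phase for the hydroxy member, 63.3 kcal/mol, is higher than that for the amino member, 60.8 kcal/mol.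

What comes with the lower barrier in this pair?

In this pair the lower barrier at ωB97M-V/def2-TZVP goes with the more negative charge on C6 at the transition state.

Now the reaction energies.

In this pair the lower barrier goes with the lower reaction energy between the minima at the two ends of the path.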